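`Fc1cccc([C:4]#[N+:7][N-:2][C:6](c2ccccc2)=[O:9])c1`

A: A fluorophenyl ring sits on C4 and an unsubstituted phenyl ring sits on C6 in this step: `Fc1cccc([C:4]#[N+:7][N-:2][C:6](c2ccccc2)=[O:9])c1>>Fc1cccc(-[c:4]2[o:9][c:6](-c3ccccc3)[n:2][n:7]2)c1`.

B: Where is the fluorine?

A: On the ring at C4, meta to the ring carbon that is joined to C4. Between the two ring-bearing carbons stand two nitrogens, N7 and N2, and C6 also bears O9 as a carbonyl oxygen.

B: What do the formal charges look like as drawn?

A: N7 bears a formal plus and N2 a formal minus. C4-N7 is drawn as a triple bond, N7 is singly bonded to N2, N2 is singly bonded to C6, and C6-O9 is drawn as a double bond.

B: Read along that chain, then. Which atoms lie at its ends?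

A: The sequence is C4, N7, N2, C6, O9, which makes a chain of five atoms with C4 at one end and O9 at the other. Those two ends share no bond in the reactant, and a bond between them closes a five-membered ring.

B: Does anything leave, or does a hydrogen shift?

A: Neither. Both sides hold the same atoms, and every hydrogen stays on its aryl ring. One bond forms, C4-O9, and no bond breaks as drawn.

B: What does the product look like?

A: It is `Fc1cccc(-c2nnc(-c3ccccc3)o2)c1`, drawn with no formal charges. Its ring holds one oxygen, two nitrogens and two carbons, the nitrogens are neighbours, and the oxygen stands between the two carbons.

B: And the two aryl rings stay where they were, on C4 and on C6.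

A: They do. Each number in a solvent rests on single points at the gas-phase geometries, in electronic energy at B3LYP-D3(BJ)/def2-SVP, and is set against the gas phase; the barrier is counted from the minimum at the reactant end of the path; up to 0.5 kcal/mol counts as about the same. The calculation finds a barrier of 6.5 kcal/mol in the gas phase for this ring closure.

B: With the conductor-like model, acetonitrile raises the barrier by 1.6 kcal/mol; toluene raises it by 0.8 kcal/mol.

A: With SMD, acetonitrile raises the barrier by 1.8 kcal/mol; toluene raises it by 1.5 kcal/mol.

B: For toluene SMD leaves the barrier 0.7 kcal/mol above the conductor-like model's, the larger of the two gaps between the models.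

A: The charges are IAO charges. The labelled atoms are C4 and C6, the two ring-bearing carbons, N7 and N2, the two nitrogens of the chain, and O9, the carbonyl oxygen of the reactant; at them C4-O9 forms, N2-C6 gains double-bond character, C4-N7 drops to a double bond and C6-O9 drops to a single bond.

B: At the transition state the labelled atoms bear about as much charge, signs aside, as at the reactant end of the path.

A: Take 100 steps computed alike whose labelled atoms bear about as much charge, signs aside, at the transition state: acetonitrile in the conductor-like model lowers the barrier in 46 of them, leaves it about the same in 36 and raises it in 18; this step is among the 18 with the higher barrier; in SMD acetonitrile raises this step's barrier.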